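Let us start with what is on the board. In `C/[C:4](=[CH:5]/[C:1](=[O:6])C(F)(F)F)[O:2][C:9](=O)C(C)(C)C`, C9 is the carbonyl carbon of an ester group, and it carries a tert-butyl group. O2 links C9 to C4. C4 carries a methyl group and a double bond to C5. C5 carries one hydrogen and joins C1. C1 carries a trifluoromethyl group and a double bond to O6. So we have a chain O2, C4, C5, C1, O6 with the ester group at one end, and in `CC(=O)/C=C(\OC(=O)C(C)(C)C)C(F)(F)F` the ester group stands at the other end.

Now we mark the changes. O6-C9 forms and O2-C9 breaks, so one bond forms and one bond breaks at C9. Along the chain, C4-O2 rises to a double bond and C1-C5 rises to a double bond. C5-C4 drops to a single bond and O6-C1 drops to a single bond. C4 ends up as a ketone carbon that carries the methyl group.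

What should happen, going by the structures alone? The forecaster reasoned that O6 would be the attacking atom and that the trifluoromethyl group on C1 would drain electron density from it. The forecaster expected the tert-butyl group on C9 to raise the cost of building a tetrahedral carbon there. The barrier should carry both of those costs. The forecaster pictured a single saddle with a tetrahedral carbon at C9. The forecaster reasoned that O6-C9 would form first and that O2-C9 would loosen only later. That sequence should give a path in two recognizable stages. The forecaster argued that a poor attacker would have to advance a long way before the leaving oxygen would let go. The transition state should then sit midway in geometry. The forecaster expected the forming bond to be well developed there and the breaking bond to be only starting to stretch.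

Now we walk the path from the reactant end to the product end. Before we write anything down, we agree on terms: what follows is electronic energy at B3LYP-D3(BJ)/def2-SVP in the gas phase wherever nothing else is named, with each barrier counted from the minimum at the reactant end of the path. Likewise, charges are IAO charges and bond orders are Wiberg bond orders in the IAO basis.

Near the reactant end we look at the two bonds at C9. 2% into the stretch of the path in which the bonds change, the electronic energy at B3LYP-D3(BJ)/def2-SVP in the gas phase stands at 2.1 kcal/mol above the minimum at the reactant end of the path; O6-C9 is 2.39 Å long (bond order 0.05), O2-C9 is 1.42 Å long (0.88).

Next we look at the same two bonds further along the path. 50% into that stretch the energy stands at 12.2 kcal/mol; O6-C9 is 1.82 Å long (bond order 0.41), O2-C9 is 1.82 Å long (0.41).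

Where does the transition state lie? The transition state lies at 50% of the stretch of the path in which the bonds change. The blind forecast that the transition state would be central holds: judged by how far the bond changes have come, the transition state is central. The breaking bond O2-C9, though, has stretched further there than the forecaster expected.

How high is the climb? The calculation gives a barrier in electronic energy above the minimum at the reactant end of the path at B3LYP-D3(BJ)/def2-SVP in the gas phase that comes to 12.2 kcal/mol. Right beside it we write a barrier in electronic energy above the minimum at the reactant end of the path at ωB97M-V/def2-TZVP//B3LYP-D3(BJ)/def2-SVP in the gas phase that comes to 14.5 kcal/mol. On the height of the climb, the blind forecast of 27.0 kcal/mol for the barrier in electronic energy above the minimum at the reactant end of the path at B3LYP-D3(BJ)/def2-SVP in the gas phase was 14.8 kcal/mol too high.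

Do the two bonds at C9 change together or one after the other? We can mark where each one stands at its midpoint. O2-C9 is half changed at 46% of the stretch of the path in which the bonds change, and O6-C9 is half changed at 54% of that stretch. As for the sequence, the blind forecast that O6-C9 would change before O2-C9 along the path has the numbers leaning against it: they put O2-C9 ahead, though not by enough on every measure for a firm call. The forecast that the path would run in two stages does not hold: along the path the bonds change in one stage.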